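`[CH:9]#[N+:8][S-:4].C[C:1](C)=[CH:6]c1ccc(Cl)cc1`

Notes on this one, starting from the drawing. One partner is a three-atom chain: C9 carries a single hydrogen and is triply bonded to N8, N8 bears a formal plus charge, and S4 at the far end bears a formal minus charge. The other partner is an alkene with two different ends. C1 carries two methyl groups and no hydrogen; C6 carries one hydrogen and a phenyl ring with chlorine para to the point of attachment.

The whole reaction as drawn: `[CH:9]#[N+:8][S-:4].C[C:1](C)=[CH:6]c1ccc(Cl)cc1>>C[C:1]1(C)[S:4][N:8]=[CH:9][C@H:6]1c1ccc(Cl)cc1`.

Reading across the arrow, nothing leaves, and every heavy atom of both partners ends up in one molecule. The product holds a five-membered ring of sulfur, nitrogen and three carbons. Going round it: S4, N8, C9, C6, C1, back to S4. So the ends of the chain pair with the ends of the alkene: C9 bonds to C6, the aryl-bearing carbon, and S4 bonds to C1, the dimethyl carbon. The reverse orientation is not the one drawn here. Two bonds form, C9-C6 and S4-C1. No bond breaks outright: C9-N8 drops to a double bond and C6-C1 drops to a single bond. The formal charges on N8 and S4 are gone in the product. All of these changes belong to this one step, so the question for these notes is how high its barrier stands.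

Each number in a solvent rests on single points at the gas-phase geometries, in electronic energy at B3LYP-D3(BJ)/def2-SVP, and is set against the gas phase; the barrier is counted from the complex of the two partners; up to 0.5 kcal/mol counts as about the same.

The calculation gives this step a barrier of 13.1 kcal/mol in the gas phase.

C6 keeps its hydrogen and its aryl group and is drawn as a stereocentre in the product.

The conductor-like model raises the barrier by 0.7 kcal/mol in acetonitrile and raises it by 0.4 kcal/mol in toluene: the second counts as about the same as in the gas phase.

C1 keeps both methyl groups in the product and has no hydrogen there.

SMD raises the barrier by 0.8 kcal/mol in acetonitrile and raises it by 0.6 kcal/mol in toluene.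

S4 ends with two single bonds, one to N8 and one to C1.

For each solvent the two continuum models, the conductor-like one and SMD, give barriers within 0.5 kcal/mol of each other.

C9 keeps its one hydrogen and ends doubly bonded to N8.

Charges are IAO charges.

The labelled atoms are the chain's carbon C9, nitrogen N8 and sulfur S4, plus the alkene carbons C1 and C6; C9-C6 and S4-C1 are the new bonds, C9-N8 drops to a double bond and C6-C1 drops to a single bond.

Signs aside, the labelled atoms bear about as much charge at the transition state as at the reactant end of the path.

In every 100 steps computed alike whose labelled atoms bear about as much charge, signs aside, at the transition state, acetonitrile in the conductor-like model lowers the barrier in 46, raises it in 18 and leaves it about the same in 36: this step belongs to the 18 with the higher barrier; in SMD acetonitrile raises this step's barrier.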